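`FC(F)(F)[C:3]#[N+:8][O-:2].c1coc([C:6]#[N:9])n1`

The ring in which the bonds change has five atoms, C3, N8 and O2 on one side and C6 and N9 on the other, in the reaction `FC(F)(F)[C:3]#[N+:8][O-:2].c1coc([C:6]#[N:9])n1>>FC(F)(F)[c:3]1[n:8][o:2][c:6](-c2ncco2)[n:9]1`. The step drawn here, read from left to right, is a 1,3-dipolar cycloaddition of a nitrile oxide to a nitrile. C3 bears the trifluoromethyl group and is triply bonded to N8, which carries O2. C6 bears the second ring and is triply bonded to N9. Two bonds form, C3-N9 and O2-C6, and a new ring closes. How high is the barrier to closing it? In which kind of energy is that height given, and where does the count begin?

What follows is electronic energy at ωB97M-V/def2-TZVP on geometries from B3LYP-D3(BJ)/def2-SVP in the gas phase wherever nothing else is named, with each barrier counted from the separated molecules. For the saddle point of this step the calculation gives a barrier of 14.7 kcal/mol in electronic energy above the separated molecules at ωB97M-V/def2-TZVP//B3LYP-D3(BJ)/def2-SVP in the gas phase. Zero-point energy is the first term to enter, with a barrier of 14.9 kcal/mol in electronic energy with zero-point energy above the separated molecules at ωB97M-V/def2-TZVP//B3LYP-D3(BJ)/def2-SVP in the gas phase. The enthalpy of activation is the difference in heat content between the transition state and the starting molecules at constant pressure. The enthalpy appears as a barrier of 14.7 kcal/mol in enthalpy above the separated molecules at ωB97M-V/def2-TZVP//B3LYP-D3(BJ)/def2-SVP in the gas phase. Free energy enters next, with a barrier of 26.9 kcal/mol in free energy (harmonic, 1 atm) above the separated molecules at ωB97M-V/def2-TZVP//B3LYP-D3(BJ)/def2-SVP in the gas phase. The treatment of the low modes brings a barrier of 28.1 kcal/mol in free energy (low modes after Grimme, 1 atm) above the separated molecules at ωB97M-V/def2-TZVP//B3LYP-D3(BJ)/def2-SVP in the gas phase. The standard state is the last thing varied, and for the harmonic treatment it brings a barrier of 25.0 kcal/mol in free energy (harmonic, 1 M) above the separated molecules at ωB97M-V/def2-TZVP//B3LYP-D3(BJ)/def2-SVP in the gas phase. With the low modes treated as before, the same setting gives a barrier of 26.2 kcal/mol in free energy (low modes after Grimme, 1 M) above the separated molecules at ωB97M-V/def2-TZVP//B3LYP-D3(BJ)/def2-SVP in the gas phase.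

From where else can the barrier be counted? The two partners also form a complex, and this minimum at the reactant end of the path is a starting point of its own. Counted from it, the saddle point lies at a barrier of 19.0 kcal/mol in electronic energy above the complex of the two partners at ωB97M-V/def2-TZVP//B3LYP-D3(BJ)/def2-SVP in the gas phase. The same zero in free energy, with the low modes treated as above, yields a barrier of 19.9 kcal/mol in free energy (low modes after Grimme, 1 M) above the complex of the two partners at ωB97M-V/def2-TZVP//B3LYP-D3(BJ)/def2-SVP in the gas phase. The distance between the two zeros also has a figure of its own at the level of the geometries. Counted from the complex of the two partners the barrier in electronic energy at B3LYP-D3(BJ)/def2-SVP in the gas phase is 5.5 kcal/mol higher than counted from the separated molecules. Keep basis-set superposition in mind: with a double-zeta basis, partners that sit close use each other's basis functions, so the complex and the saddle point both come out a few kcal/mol too low relative to the separated molecules.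

The path closes on a reaction energy of -53.4 kcal/mol in electronic energy between the minima at the two ends of the path at B3LYP-D3(BJ)/def2-SVP in the gas phase. The step carries a reaction energy of -60.0 kcal/mol in electronic energy between the minima at the two ends of the path at ωB97M-V/def2-TZVP//B3LYP-D3(BJ)/def2-SVP in the gas phase.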